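The forecaster was shown the structures, the bonds that change, the level, the medium and what was asked, and it saw no number of the calculation. The reaction before it was `C[C:9]#[N+:1][CH2-:5].C[C:8](C=O)=[CH2:6]>>C[C:9]1=[N:1][CH2:5][C@@:8](C)(C=O)[CH2:6]1`. The step drawn here, read from left to right, is a 1,3-dipolar cycloaddition of a nitrile ylide to an alkene. Partner A is `[CH2-:5][N+:1]#[C:9]C`, which bears N1, C5 and C9, and partner B is `[CH2:6]=[C:8](C)C=O`, which bears C6 and C8. In partner A, C5 is the methylene end with the formal negative charge, and C9 is the carbon that carries a methyl group, bonded to N1 with its formal positive charge. In partner B, C6 is the methylene end of the double bond, and C8 carries a methyl group and the aldehyde group. Two bonds form, C9-C6 and C5-C8, and nothing breaks. The product `CC1=NC[C@@](C)(C=O)C1` holds a five-membered ring.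

The forecaster thought that partner A should be a very reactive dipole, with high-lying frontier orbitals and a carbene-like C9. It reasoned that this reactivity and a strongly exergonic step should place the transition state early. The forecaster expected the formyl group to polarize the double bond and to leave C6 as the open, electron-poor end. It judged that C9 should be the electrophilic end of partner A (probably a mistake, since in a nitrile ylide this carbon is usually the nucleophilic end) and that C6 should meet it readily. The forecaster expected C5-C8 to trail C9-C6 because C8 would become a quaternary carbon bearing both a methyl and a formyl group. The transition state should then be clearly asynchronous, with C9-C6 the tighter contact and C5-C8 the looser one. The forecaster assumed that the complex of the partners would already carry part of the entropic and conformational cost. It concluded that the barrier counted from that complex should be reduced accordingly.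

In the calculation, the path runs in one stage, and the saddle point has a single imaginary frequency of 205i cm-1. The optimised structure has C9-C6 at 2.36 Å at the transition state. The forecast of 2.15 Å for C9-C6 came out 0.21 Å too short. At the other forming contact the same structure has C5-C8 at 2.75 Å. The forecast of 2.45 Å for C5-C8 came out 0.30 Å too short. For comparison, the minimum on the far side carries C9-C6 at 1.52 Å at the product end of the path and C5-C8 at 1.57 Å.

The next question is how far the bonds have come. Bond orders are Wiberg bond orders in the IAO basis and charges are IAO charges, at B3LYP-D3(BJ)/def2-SVP. The forming bonds appear with C9-C6 with a bond order of 0.25 at the transition state and C5-C8 with a bond order of 0.12. Inside the two partners the saddle point has C6-C8 with a bond order of 1.60 and C5-N1 with a bond order of 1.51. C9-C6 stands at 22% of its change in bond order, and C5-C8 stands at 12% of its change in bond order. The two forming bonds have made 17% of their change in bond order on average. The blind forecast that the transition state would be early holds: the saddle point is early.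

Charge moves between the two molecules at this point: partner A has given up 0.20 e of charge at the transition state, and partner B has taken up 0.20 e of charge at the transition state. Among the frontier orbitals, the gap from the HOMO of partner A to the LUMO of partner B at B3LYP-D3(BJ)/def2-SVP, 3.6 eV, is smaller than the gap from the HOMO of partner B to the LUMO of partner A at B3LYP-D3(BJ)/def2-SVP, 7.0 eV.

The energies of the step come next, and here the level is ωB97M-V/def2-TZVP//B3LYP-D3(BJ)/def2-SVP in the gas phase, energies are told in free energy (harmonic, 1 atm) and a barrier is measured from the complex of the two partners, save where something else is named. On the cost of deforming each partner to its saddle-point shape, the electronic distortion energy of partner A at B3LYP-D3(BJ)/def2-SVP in the gas phase, 6.5 kcal/mol, is larger than that of partner B, 3.5 kcal/mol. Set against that cost stands an electronic interaction energy of -12.8 kcal/mol between the two distorted partners at the transition state at B3LYP-D3(BJ)/def2-SVP in the gas phase. Over the whole step the calculation arrives at a -62.4 kcal/mol reaction energy between the minima at the two ends of the path, in free energy (harmonic, 1 atm) at ωB97M-V/def2-TZVP//B3LYP-D3(BJ)/def2-SVP in the gas phase. One set of structures, the saddle point and the minima on both sides as optimised at B3LYP-D3(BJ)/def2-SVP, gives a barrier in free energy (harmonic, 1 atm) above the complex of the two partners in the gas phase of 4.9 kcal/mol at B3LYP-D3(BJ)/def2-SVP, 3.5 kcal/mol at PBE0-D3(BJ)/def2-SVP, 4.0 kcal/mol at PBE0-D3(BJ)/def2-TZVP, 7.3 kcal/mol at ωB97X-D/def2-TZVP and 7.0 kcal/mol at ωB97M-V/def2-TZVP. The blind forecast of 11.0 kcal/mol for the barrier in free energy (harmonic, 1 atm) above the complex of the two partners at ωB97M-V/def2-TZVP//B3LYP-D3(BJ)/def2-SVP in the gas phase came out 4.0 kcal/mol too high.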